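Start with what is drawn: `Br[C:6]([CH:1]=[CH2:4])=[CH2:9].C/[N:8]=[CH:3]/C1CC1>>C[N:8]1[CH2:4][CH:1]=[C:6](Br)[CH2:9][C@H:3]1C1CC1`. Here the diene `[CH2:4]=[CH:1][C:6](=[CH2:9])Br` meets the imine `C/[N:8]=[CH:3]/C1CC1`. C4 and C9 are the two diene ends, and C1 and C6 are its inner carbons. C3 carries the cyclopropyl group and N8 carries a methyl group of its own. The bonds that form are C9-C3 and C4-N8, and a six-membered ring closes through N8, C4, C1, C6, C9 and C3. The one change sits on C6: bromine in the bromo member, a methyl group in the methyl member, whose diene is `[CH2:4]=[CH:1][C:6](=[CH2:9])C`. C6 forms no new bond of its own, but it is bonded directly to C9, which does.

The forecaster pictured the imine carbon C3 as the electrophilic end. It reasoned that the diene would supply electron density from C9 towards C3. A methyl group on C6 should raise the diene's occupied level and concentrate density on C9. The forecaster argued that bromine would drain density by its inductive pull and make the diene a poorer nucleophile. The forecaster concluded that the methyl member would have the lower barrier, and it guessed a size for the gap.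

Unless something else is named, an energy here is an electronic energy at ωB97M-V/def2-TZVP on geometries from B3LYP-D3(BJ)/def2-SVP in the gas phase and a barrier is counted from the separated molecules. The members are compared by their endo transition states, and the exo ones are left out. The blind forecast that the methyl member would have the lower barrier does not hold: the barrier in electronic energy above the separated molecules at ωB97M-V/def2-TZVP//B3LYP-D3(BJ)/def2-SVP in the gas phase for the methyl member, 27.9 kcal/mol, is higher than that for the bromo member, 25.4 kcal/mol. On the size of the gap, the blind forecast of 2.0 kcal/mol for the gap by which the methyl member would lie below the other, both barriers taken in electronic energy above the separated molecules at ωB97M-V/def2-TZVP//B3LYP-D3(BJ)/def2-SVP in the gas phase, came out 4.5 kcal/mol too large. In the calculation, the barrier in electronic energy above the separated molecules at ωB97M-V/def2-TZVP//B3LYP-D3(BJ)/def2-SVP in the gas phase of the methyl member lies 2.5 kcal/mol above that of the bromo member.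

Now the transition states, bond by bond. For the progress of each bond, bond orders are Wiberg bond orders in the IAO basis, at B3LYP-D3(BJ)/def2-SVP. C9 stands beside the changed group. The next bond to ask about is C9-C3. The share of its change in bond order that C9-C3 has made at the transition state of the methyl member, 37%, is larger than that at the transition state of the bromo member, 30%. Then comes C4-N8, the bond on the other diene end. Here the share of its change in bond order that C4-N8 has made at the transition state of the bromo member, 50%, is larger than that at the transition state of the methyl member, 44%. Counting both bonds, the mean share of their change in bond order that the two forming bonds have made at the transition state of the bromo member, 40%, and that at the transition state of the methyl member, 41%, are about the same. On how evenly the two bonds change, the synchronicity at the transition state of the bromo member, 0.75, is smaller than that at the transition state of the methyl member, 0.91. As for the place on the path, the transition state is central in both members.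

At the product end of the step, the reaction energy in electronic energy between the separate, relaxed molecules of the two sides at ωB97M-V/def2-TZVP//B3LYP-D3(BJ)/def2-SVP in the gas phase for the methyl member, -33.1 kcal/mol, is higher than that for the bromo member, -34.5 kcal/mol. Last comes the other pair of barriers: the barrier in electronic energy above the separated molecules at B3LYP-D3(BJ)/def2-SVP in the gas phase for the methyl member, 21.9 kcal/mol, is higher than that for the bromo member, 19.4 kcal/mol.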